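How high is the barrier for `[CH2:3]=[S+:7][O-:5].C[C:1]#[C:9]C(F)F>>C[C:1]1=[C:9](C(F)F)[O:5][S:7][CH2:3]1`, and what does its transition state look like?

The forecaster thought of a single step in which C3 and O5 of the sulfine add across the triple bond of the alkyne. We can follow that reasoning patiently and then set the calculation beside it, one item at a time. The step drawn here, read from left to right, is a 1,3-dipolar cycloaddition of a sulfine (a thiocarbonyl oxide) to an alkyne. Partner A is `[CH2:3]=[S+:7][O-:5]`, which bears C3, O5 and S7, and partner B is `C[C:1]#[C:9]C(F)F`, which bears C1 and C9.

Let us read the drawing before anything else. C1 bears the methyl group and C9 bears the difluoromethyl group. On the left, C1 and C9 are joined by a triple bond, and on the right by a double bond. C3 and S7 share a double bond on the left, and C3-S7 drops to a single bond in the ring. S7 carries a formal positive charge and O5 a formal negative charge on the left, and both are neutral on the right. The new bond C3-C1 forms at the carbon with the methyl group, and the new bond O5-C9 forms at the carbon with the difluoromethyl group. S7 stays bonded to both C3 and O5, so a five-membered ring closes.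

Now back to the forecaster. The forecaster reasoned that the difluoromethyl group would pull electron density away from C9 and leave C1 relatively richer, which is probably mistaken, since such a group usually leaves the far carbon, here C1, the poorer one. It inferred that orbital coefficients would count for more than simple charge pairing, and that the two new bonds would form out of lockstep. The forecaster expected C3-C1 to be the more advanced bond because it joins the softer ends, and it argued that the oxygen end would close the ring later. So the forecaster pictured C3-C1 as the shorter of the two partial bonds. For the energy, the forecaster reasoned that the linear alkyne must bend, and that the sulfine is a weak dipole. The forecaster inferred its figure for the barrier from these two points. The transition state should sit at the centre of the path, somewhat asynchronous.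

With those expectations in mind, we can turn to the height of the climb. Barriers are counted from the complex of the two partners; unless something else is named they are given in free energy (low modes after Grimme, 1 atm), in the gas phase, at ωB97M-V/def2-TZVP//B3LYP-D3(BJ)/def2-SVP. Across the five levels, the barrier in free energy (low modes after Grimme, 1 atm) above the complex of the two partners in the gas phase, always with the saddle point and the minima on both sides as optimised at B3LYP-D3(BJ)/def2-SVP, comes to 22.3 kcal/mol at B3LYP-D3(BJ)/def2-SVP, 21.5 kcal/mol at B3LYP-D3(BJ)/6-31G(d), 25.7 kcal/mol at PBE0-D3(BJ)/def2-TZVP, 25.9 kcal/mol at ωB97X-D/def2-SVP and 29.5 kcal/mol at ωB97M-V/def2-TZVP. The blind forecast of 28.0 kcal/mol for the barrier in free energy (low modes after Grimme, 1 atm) above the complex of the two partners at ωB97M-V/def2-TZVP//B3LYP-D3(BJ)/def2-SVP in the gas phase lies 1.5 kcal/mol under the calculated value and counts as a hit.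

Past the saddle point, the calculation arrives at a reaction energy of -40.1 kcal/mol in free energy (low modes after Grimme, 1 atm) between the minima at the two ends of the path at ωB97M-V/def2-TZVP//B3LYP-D3(BJ)/def2-SVP in the gas phase. You may also ask what a surrounding continuum does to the climb. Going from the gas phase to a conductor-like polarizable continuum model of acetonitrile at B3LYP-D3(BJ)/def2-SVP, in electronic energy, raises the barrier, counted from the complex of the two partners, by 1.1 kcal/mol. For the other acetonitrile model, going from the gas phase to the SMD (solvation model based on density) continuum model of acetonitrile at B3LYP-D3(BJ)/def2-SVP, in electronic energy, moves the barrier, counted from the complex of the two partners, by 0.1 kcal/mol, which counts as about the same. With toluene as the medium, going from the gas phase to the SMD (solvation model based on density) continuum model of toluene at B3LYP-D3(BJ)/def2-SVP, in electronic energy, moves the barrier, counted from the complex of the two partners, by 0.3 kcal/mol, which counts as about the same.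

Next, look at the separate partners and their frontier orbitals. Partner A has the HOMO of partner A at -7.3 eV at B3LYP-D3(BJ)/def2-SVP and the LUMO of partner A at -2.3 eV at B3LYP-D3(BJ)/def2-SVP. Partner B has the HOMO of partner B at -7.8 eV at B3LYP-D3(BJ)/def2-SVP and the LUMO of partner B at 0.2 eV at B3LYP-D3(BJ)/def2-SVP. Pairing them across, the gap from the HOMO of partner B to the LUMO of partner A at B3LYP-D3(BJ)/def2-SVP, 5.5 eV, is smaller than the gap from the HOMO of partner A to the LUMO of partner B at B3LYP-D3(BJ)/def2-SVP, 7.5 eV.

Now for the geometry. The reacting atoms at the transition state form a ring of five atoms. The optimised saddle point has C3-C1 at 2.19 Å at the transition state, and the forecast of 2.22 Å for C3-C1 is 0.03 Å longer than the calculated value and counts as a hit. The second new bond comes with O5-C9 at 2.20 Å, and the forecast of 2.40 Å for O5-C9 is 0.20 Å longer than the calculated value. For comparison, the finished ring has C3-C1 at 1.51 Å at the product end of the path and O5-C9 at 1.36 Å.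

Lengths are one measure, and bond orders are another. Charges are IAO charges and bond orders are Wiberg bond orders in the IAO basis, at B3LYP-D3(BJ)/def2-SVP. The two new bonds show a C3-C1 bond order of 0.36 at the transition state and an O5-C9 bond order of 0.27. Inside the partners, the saddle point has a C3-S7 bond order of 1.39, a C1-C9 bond order of 2.42 and an S7-O5 bond order of 1.17. Between the two molecules, partner B has given up 0.04 e of charge at the transition state, and partner A has taken up 0.04 e of charge at the transition state.

That leaves the question of where on the path the saddle point stands. C3-C1 has covered 35% of the way to its product bond order at the transition state, and O5-C9 has covered 26% of the way to its product bond order. On average the two forming bonds stand at 30% of their change in bond order, and the calculation gives a synchronicity of 0.84 at the transition state. The blind forecast that the transition state would be central does not hold: the transition state is early.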